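Question: for the addition of `[CH2:1]=[N+:8]=[N-:2]` to `CC(=O)[C:7]1=[CH:6]C(=O)C=CC1=O`, what number is meant by "the barrier", and how does that number depend on the way in which it is quoted?

Answer. The bonds change within a ring of five atoms at the transition state: C1, N8 and N2 from the three-atom chain of `[CH2:1]=[N+:8]=[N-:2]`, and C7 and C6 from the ring double bond of `CC(=O)[C:7]1=[CH:6]C(=O)C=CC1=O`. C7 is the ring carbon that carries the acetyl group, and C6 is its neighbour that bears a hydrogen. The methylene end C1 meets C7, so C1-C7 forms. The terminal nitrogen N2 meets C6, so N2-C6 forms. C1-N8 drops to a single bond, and C7-C6 drops to a single bond as well. The product `CC(=O)[C@:7]12C(=O)C=CC(=O)[C@H:6]1[N:2]=[N:8][CH2:1]2` thus holds a new five-membered ring joined to the six-membered ring along C7-C6, with a double bond between the two nitrogen atoms. At the transition state, a carbonyl group conjugated with the reacting double bond C7-C6 is s-cis to that bond.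

Two questions are open. How high does this one saddle point stand above its starting point? And does the answer stay the same when the same geometries are evaluated in another way?

A convention has to be fixed before any energy is quoted: the level is ωB97M-V/def2-TZVP//B3LYP-D3(BJ)/def2-SVP in the gas phase and the energies are given in electronic energy, unless something else is named; a barrier is counted from the separated molecules. Under this convention the saddle point stands for a 6.3 kcal/mol barrier in electronic energy above the separated molecules at ωB97M-V/def2-TZVP//B3LYP-D3(BJ)/def2-SVP in the gas phase.

Next, the level of theory is varied while the geometries stay untouched: with the saddle point and the minima on both sides kept as optimised at B3LYP-D3(BJ)/def2-SVP, the barrier in electronic energy above the separated molecules in the gas phase comes to 4.0 kcal/mol at B3LYP-D3(BJ)/def2-SVP, 5.8 kcal/mol at B3LYP-D3(BJ)/def2-TZVP, 8.8 kcal/mol at ωB97X-D/def2-TZVP and 6.3 kcal/mol at ωB97M-V/def2-TZVP. How large is the shift that goes with such a change? For one of them, in electronic energy in the gas phase, the change from B3LYP-D3(BJ)/def2-SVP to B3LYP-D3(BJ)/def2-TZVP//B3LYP-D3(BJ)/def2-SVP raises the barrier, counted from the separated molecules, by 1.7 kcal/mol. For another, in electronic energy in the gas phase, the change from B3LYP-D3(BJ)/def2-SVP to ωB97X-D/def2-TZVP//B3LYP-D3(BJ)/def2-SVP raises the barrier, counted from the separated molecules, by 4.8 kcal/mol.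

What remains is the medium. For toluene in the first of two continuum descriptions, going from the gas phase to a conductor-like polarizable continuum model of toluene at B3LYP-D3(BJ)/def2-SVP, in electronic energy, moves the barrier, counted from the separated molecules, by 0.8 kcal/mol, which counts as about the same. In the other description of toluene, going from the gas phase to the SMD (solvation model based on density) continuum model of toluene at B3LYP-D3(BJ)/def2-SVP, in electronic energy, moves the barrier, counted from the separated molecules, by 0.4 kcal/mol, which counts as about the same. For acetonitrile, going from the gas phase to a conductor-like polarizable continuum model of acetonitrile at B3LYP-D3(BJ)/def2-SVP, in electronic energy, lowers the barrier, counted from the separated molecules, by 1.6 kcal/mol. In the other description of acetonitrile, going from the gas phase to the SMD (solvation model based on density) continuum model of acetonitrile at B3LYP-D3(BJ)/def2-SVP, in electronic energy, lowers the barrier, counted from the separated molecules, by 1.7 kcal/mol.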